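`C[S@:4](=[O:2])[CH2:8][CH2:7]c1cccc(F)c1`

Start with what hangs on the reacting atoms. The sulfur S4 carries a methyl group, the oxygen O2 and the methylene carbon C8. Next to C8 stands C7, which bears the hydrogen H7 and a benzene ring with a fluorine at the meta position. The methyl group stays on sulfur on both sides of the arrow, and the fluorinated ring stays on C7. The step as drawn is `C[S@:4](=[O:2])[CH2:8][CH2:7]c1cccc(F)c1>>C[S:4][OH:2].Fc1cccc([CH:7]=[CH2:8])c1`. The step drawn here, read from left to right, is a sulfoxide syn elimination.

Lay the two sides next to each other. On the left O2 is bonded to S4 alone and H7 to C7. On the right the former H7 is bonded to O2, S4 has parted from C8, and C7 and C8 form the vinyl group on the ring. So H7-O2 forms, H7-C7 breaks, C8-S4 breaks, S4-O2 drops to a single bond, and C7-C8 rises to a double bond. One hydrogen changes partners from carbon to oxygen, and a carbon-sulfur bond goes in the same step. That leaves three things open for a chemist who wants to picture this step: where the top of the climb lies, how high it is, and how the bonds move against one another.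

For the numbers to come, barriers are counted from the minimum at the reactant end of the path; unless something else is named they are given in electronic energy, in the gas phase, at B3LYP-D3(BJ)/def2-SVP; the bond orders are of Wiberg's kind, in the IAO basis and the charges are IAO charges. The path runs in one stage.

Where on the way does the transition state lie? The transition state lies at 44% of the stretch of the path in which the bonds change. In the calculation, reaching it costs a barrier in electronic energy above the minimum at the reactant end of the path at B3LYP-D3(BJ)/def2-SVP in the gas phase that comes to 21.6 kcal/mol, and beside it stands a barrier in electronic energy above the minimum at the reactant end of the path at ωB97M-V/def2-TZVP//B3LYP-D3(BJ)/def2-SVP in the gas phase that comes to 32.3 kcal/mol. How far have the bonds come at that point? Judged by how far the bond changes have come at the transition state, 49% on average (under 40% early, over 60% late), the transition state is central; the per cent of the stretch says where it lies on the way, which is another measure. Do H7-C7 and H7-O2 change together, or one after the other? Along the path H7-C7 and H7-O2 change together, and H7-C7 and H7-O2 are about equally far along at the transition state. Where does C8-S4 reach the midpoint of its change? C8-S4 reaches half of its change at 46% of the stretch of the path in which the bonds change.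

Now follow the hydrogen H7 between C7 and O2, along with C8-S4. At 51% of the stretch of the path in which the bonds change the electronic energy at B3LYP-D3(BJ)/def2-SVP in the gas phase is 18.2 kcal/mol above the minimum at the reactant end of the path, with H7-O2 at 1.06 Å (bond order 0.65), H7-C7 at 1.59 Å (0.21), C8-S4 at 2.34 Å (0.35). Then take the same three bonds again, H7-O2, H7-C7 and C8-S4. At 100% of that stretch the energy is 5.1 kcal/mol, with H7-O2 at 0.98 Å (bond order 0.81), H7-C7 at 1.99 Å (0.05), C8-S4 at 2.83 Å (0.09). At 100% of that stretch the path is not yet at its end: the energy there lies 4.3 kcal/mol above the minimum at the product end of the path. The calculation arrives at a reaction energy of 0.8 kcal/mol in electronic energy between the minima at the two ends of the path at B3LYP-D3(BJ)/def2-SVP in the gas phase. A basis as small as def2-SVP describes oxidised sulfur poorly. B3LYP-D3(BJ)/def2-SVP puts this step's reaction energy too low: on the same geometries ωB97M-V/def2-TZVP gives +10.6 kcal/mol.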